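`CC(C)C[C:9]([C:1](C)=[O:10])=[C:8]=[O:6].[CH:5]#[CH:2]`

What sits on the reacting atoms? C9 carries an isobutyl group and stands between C1 and C8. C1 carries a methyl group and the carbonyl oxygen O10. C8 is the central carbon of a ketene and carries O6. In the partner, C5 and C2 share a triple bond, and each bears one hydrogen and nothing else. The step as drawn is `CC(C)C[C:9]([C:1](C)=[O:10])=[C:8]=[O:6].[CH:5]#[CH:2]>>CC(C)C[c:9]1[c:1](C)[o:10][cH:5][cH:2][c:8]1=[O:6]`. The step drawn here, read from left to right, is a [4+2] cycloaddition of an alpha-oxoketene with an alkyne to a 4H-pyran-4-one.

Which bonds must form? Two: O10-C5 and C8-C2. The drawn product has a six-membered ring. C5-C2 is a triple bond on the left and a ring bond on the right.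

The forecaster reasoned that C8 would be the natural site of attack as the central carbon of a ketene. It thought O10 would turn nucleophilic only once electron density had been pushed through C9 and C1 toward it. The forecaster concluded that C8-C2 would change before O10-C5. It expected a path in two stages through a single saddle point, with ring closure as the second stage. The forecaster judged that one bond partly formed and the other not would put the transition state at the centre of the path. It thought the two-carbon partner unactivated and poor, and it expected the reactive ketene to keep the barrier from being prohibitive.

Before any height is trusted, its terms need stating: unless something else is named, an energy here is an electronic energy at B3LYP-D3(BJ)/def2-SVP in the gas phase, and a barrier is counted from the complex of the two partners. Bond orders are Wiberg bond orders in the IAO basis and charges are IAO charges.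

How long are O10-C5 and C8-C2 on the climb? At 24% of the stretch of the path in which the bonds change the electronic energy at B3LYP-D3(BJ)/def2-SVP in the gas phase is 20.1 kcal/mol above the complex of the two partners, with O10-C5 at 2.24 Å (bond order 0.13), C8-C2 at 2.17 Å (0.24).

And where does the transition state lie? The transition state lies at 32% of the stretch of the path in which the bonds change.

How high is that saddle point? The calculation gives a 26.8 kcal/mol barrier in electronic energy above the complex of the two partners at ωB97M-V/def2-TZVP//B3LYP-D3(BJ)/def2-SVP in the gas phase. Along the path itself stands a 20.8 kcal/mol barrier in electronic energy above the complex of the two partners at B3LYP-D3(BJ)/def2-SVP in the gas phase. The blind forecast of 27.0 kcal/mol for the barrier in electronic energy above the complex of the two partners at B3LYP-D3(BJ)/def2-SVP in the gas phase was 6.2 kcal/mol too high.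

On its position, the blind forecast that the transition state would be central does not hold: the two forming bonds have made 24% of their change in bond order at the transition state, on average: by that measure (under 40% early, over 60% late) it is early; where it lies on the way, in per cent of the stretch, is another measure.

How many stages does the path run in? The blind forecast that the path would run in two stages does not hold: the path runs in one stage.

Do C8-C2 and O10-C5 move one after the other? The forecast that C8-C2 would change before O10-C5 along the path has the numbers leaning in its favour: they put C8-C2 ahead on the climb, though not by enough on every measure for a firm call.

What remains to check on O10-C5 and C8-C2 beyond the saddle point? At 98% of the stretch of the path in which the bonds change the electronic energy at B3LYP-D3(BJ)/def2-SVP in the gas phase is 46.5 kcal/mol below the complex of the two partners, with O10-C5 at 1.44 Å (bond order 1.02), C8-C2 at 1.50 Å (1.03). At 98% of that stretch the path is not yet at its end: the energy there lies 16.7 kcal/mol above the minimum at the product end of the path. The calculation gives a -63.2 kcal/mol reaction energy in electronic energy between the minima at the two ends of the path at B3LYP-D3(BJ)/def2-SVP in the gas phase.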